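Student: If I see only the drawn structures of this step, how high a barrier and what kind of transition state would I guess, and how do those guesses compare with the calculation?

Tutor: Let us take the forecaster's first thought. The forecaster pictured the step as the shift of an alkenyl carbon from nitrogen to the neighbouring carbon. It reasoned that the carbon receiving the group behaves like a carbene with an amino group beside it. To the forecaster the reactant was a charge-separated species of high energy, and it judged the product to be a neutral, conjugated molecule. The forecaster concluded that the driving force should be very large. A step with such a driving force should, it argued, have a transition state that looks like the reactant. The forecaster expected the migrating carbon to have only begun to lean toward its new partner, and it expected the bond to nitrogen to be stretched but still largely there. It thought that the pi system of the alkenyl group would help the bridging. It also thought that the amino group would keep some barrier in place, since that group would have to give up part of its donation. In sum it guessed an early transition state, a long forming carbon-carbon distance, a slightly stretched carbon-nitrogen distance and a barrier of middling height.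

Now the structures themselves. The reactant is `C/C=[C:8](\C)[N:5](O)[C-:2]=[NH2+]` and the product is `C/C=[C:8](C)/[C:2](N)=[N:5]\O`. In the reactant C8 is bonded to N5, which also carries the hydroxyl group and is bonded to C2. In the product C8 is bonded to C2, and N5 keeps its hydroxyl group and is drawn with a double bond to C2, while the double bond from C2 to the other nitrogen has dropped to a single bond. Two bonds break or form between the two drawings. C8-N5 breaks. C2-C8 forms. The three reacting atoms C2, N5 and C8 form a three-membered ring at the transition state.

What does that ring look like? The calculation gives C8-N5 at 1.79 Å and C2-C8 at 1.70 Å at the transition state. To say how much bonding sits in those two contacts we need a convention: the charges are IAO charges and the bond orders are of Wiberg's kind, in the IAO basis, at B3LYP-D3(BJ)/def2-SVP on the data set's geometries. With it the calculation gives a bond order of 0.54 for C8-N5 at the transition state and a bond order of 0.62 for C2-C8. On the share of each change: C8-N5 has made 48% of its change in bond order, and C2-C8 has made 61% of its change in bond order. For the pair, on average the two forming and breaking bonds stand at 54% of their change in bond order. The charges of the three ring atoms come out as a charge of -0.02 e on C2, a charge of 0.09 e on C8 and a charge of -0.11 e on N5.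

Next the energies, and for them a convention too: the level is B3LYP-D3/TZVP in the gas phase and the energies are given in electronic energy, unless something else is named; a barrier is counted from the reactant as the data set optimised it on its own. The RGD1 data set gives the energies, at B3LYP-D3/TZVP; ours, on the set's geometries, are the bond orders and charges, at B3LYP-D3(BJ)/def2-SVP; the set assigned the saddle point to this reaction with a trained classifier, and it reports no path followed from it at a DFT level. The data set lists this step in the opposite direction: the side told here as the reactant is the one that it lists as the product, and the barrier told here is counted from the data set's own energies of the saddle point and of that side.

For the step as told here the calculation gives a 56.4 kcal/mol barrier in electronic energy at B3LYP-D3/TZVP in the gas phase (above the reactant as the data set optimised it on its own). Between the two sides it gives a -27.0 kcal/mol reaction energy in electronic energy at B3LYP-D3/TZVP in the gas phase (between the molecules of the two sides, each as the data set optimised it on its own). For the way back it gives a reverse barrier of 83.4 kcal/mol in electronic energy at B3LYP-D3/TZVP in the gas phase (above the product as the data set optimised it on its own).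

Now the verdicts, item by item. On the breaking bond: the blind forecast of 1.62 Å for C8-N5 at the transition state was 0.17 Å too short. On the forming bond: the forecast of 2.10 Å for C2-C8 was 0.40 Å too long. On the position of the saddle point: the blind forecast that the transition state would be early does not hold: this is a central transition state. On the height of the barrier: the blind forecast of 22.0 kcal/mol for the barrier in electronic energy at B3LYP-D3/TZVP in the gas phase (above the reactant as the data set optimised it on its own) was 34.4 kcal/mol too low.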